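The allyl member is drawn as `C=CC[N:2]=[N+:7]=[N-:5].COC(=O)OC[C:1]#[CH:9]>>C=CC[n:2]1[n:7][n:5][cH:9][c:1]1COC(=O)OC`, and the methyl member as `C[N:2]=[N+:7]=[N-:5].COC(=O)OC[C:1]#[CH:9]>>COC(=O)OC[c:1]1[n:2](C)[n:7][n:5][cH:9]1`. As drawn, from left to right, either reaction is a 1,3-dipolar cycloaddition of an azide to an alkyne.

Both members share one alkyne, propargyl methyl carbonate, whose terminal carbon C9 bears hydrogen and whose internal carbon C1 bears a methylene linked through oxygen to the carbonate group. Both also share the azide chain of three nitrogen atoms: N2 carries the organic group, N7 is the central, formally positive atom, and N5 is the terminal, formally negative atom. In each member two new bonds form: N2-C1 and N5-C9. No atom pair drawn as bonded parts completely: C1 stays joined to C9, and N7 stays joined to N2 and N5, all of them now ring members. The one change between the members is the group on N2. N2 takes up a new bond, and the group sits directly on it. In the allyl member this group is a three-carbon chain attached through its methylene carbon, with a carbon-carbon double bond at its other end that appears unchanged in the product. In the methyl member it is a single carbon. Each product is a triazole, a five-membered ring of three nitrogen atoms and two carbon atoms. There the group on N2 and the carbonate-bearing methylene stand on neighbouring ring atoms, and C9 keeps its hydrogen.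

The two barriers have the same kind of zero: the separated molecules; no lower barrier is named where the two lie within 1.0 kcal/mol; both media use one set of geometries, optimised in the gas phase; every barrier below is an electronic energy at B3LYP-D3(BJ)/def2-SVP. The allyl member comes to a barrier of 8.3 kcal/mol in the gas phase, the methyl member to one of 12.5 kcal/mol: the two lie 4.2 kcal/mol apart, and the allyl member has the lower barrier. In a conductor-like polarizable continuum model of toluene the barrier is 10.1 kcal/mol for the allyl member and 13.5 kcal/mol for the methyl member: the allyl member has the lower barrier, by 3.4 kcal/mol. Going from the gas phase to the conductor-like model of toluene, the barrier of the allyl member moves by +1.8 kcal/mol, that of the methyl member by +1.0 kcal/mol; the gap, the methyl member's barrier less the allyl member's, goes from +4.2 kcal/mol to +3.4 kcal/mol: a move of 0.8 kcal/mol. Across 420 counted pairs of 327 reactions in this class, the same change of medium moves a barrier by 1.2 kcal/mol in the median and a pair's gap by 0.2 kcal/mol, sizes without sign; eight of ten gaps move by 0.5 kcal/mol or less; of the 226 pairs whose gap is called in the gas phase, the order in the conductor-like model of toluene is the same in 201, the reverse in none and too close to call in 25; this pair is one of those counted. As for a further pair of this class, the gap in the conductor-like model of toluene is estimated as the gap in the gas phase, plus or minus 0.5 kcal/mol in eight cases of ten; a barrier by itself moves by 1.2 kcal/mol in the median, at least twice as far as a gap (0.2 kcal/mol); these numbers leave aside how near the continuum model comes to the truth. Here the gap moves by 0.8 kcal/mol, which is beyond the allowance of 0.5 kcal/mol; the order of the two holds, with the allyl member the lower in the gas phase as in the conductor-like model of toluene.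

How often such an estimate holds was counted on some computed cases of the class; for further cases it may hold less often.

Outside that comparison, on the same geometries, the more reliable ωB97M-V/def2-TZVP gives gas-phase barriers of 16.2 kcal/mol for the allyl member and 18.1 kcal/mol for the methyl member.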